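Let us stand at the reactant end of the path, where every bond of the bicyclic structure is still in place, and read the step as drawn: `COC(=O)[C@@:6]12C[C@H](C(=O)C(F)(F)F)[C@@H:3]([CH:7]=[CH:4]1)[O:1][C:9]2=O>>COC(=O)[C:6]1=[CH:4][CH:7]=[CH:3][C@@H](C(=O)C(F)(F)F)C1.O=[C:9]=[O:1]`. The step drawn here, read from left to right, is a retro-Diels-Alder loss of carbon dioxide from the bicyclic adduct of a 2-pyrone and an alkene.

Now go through the left-hand structure atom by atom, and keep your pencil on the labels. C6 carries the ester group, and it is bonded to C4, to C9 and to a methylene carbon. C3 carries O1, and it is bonded to C7 and to the ring carbon that holds the trifluoroacetyl group. You will see that C6 and C3 are linked by three bridges of two atoms each. One is C4 and C7, joined by a double bond. One is the lactone bridge of C9 and O1, with a carbonyl oxygen on C9. The third is the methylene carbon with its neighbour, the carbon that holds the trifluoroacetyl group.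

Compare the two sides of the arrow. Two bonds break: C6-C9 and C3-O1. Those two breaks cut out C9 with its two oxygens, and carbon dioxide leaves. In that molecule, O1-C9 rises to a double bond. In the ring that remains, C6-C4 rises to a double bond, C7-C3 rises to a double bond, and C4-C7 drops to a single bond. Count round the carbon ring on the right: you get six atoms, and the same six carbons form a ring on the left. The ester group and the trifluoroacetyl group both stay on that ring.

Now walk along the path. Unless something else is named, an energy here is an electronic energy at B3LYP-D3(BJ)/def2-SVP in the gas phase, and a barrier is counted from the minimum at the reactant end of the path. Also, by bond order is meant the Wiberg bond order in the IAO basis. Put your finger on C3-O1 and C6-C9: 25% into the stretch of the path in which the bonds change, the electronic energy at B3LYP-D3(BJ)/def2-SVP in the gas phase stands at 20.5 kcal/mol above the minimum at the reactant end of the path; C6-C9 is 1.62 Å long (bond order 0.82), C3-O1 is 1.87 Å long (0.63).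

Do these two bonds change together, or one after the other? Along the path C3-O1 changes before C6-C9. In numbers, C3-O1 reaches half of its change at 39% of the stretch of the path in which the bonds change, and C6-C9 reaches half of its change at 57% of that stretch.

Where does the transition state lie on the way? The transition state comes at 51% of that stretch. How high does it stand? The calculation gives a barrier of 29.4 kcal/mol in electronic energy above the minimum at the reactant end of the path at B3LYP-D3(BJ)/def2-SVP in the gas phase. Right beside it stands a barrier of 36.6 kcal/mol in electronic energy above the minimum at the reactant end of the path at ωB97M-V/def2-TZVP//B3LYP-D3(BJ)/def2-SVP in the gas phase. How far have the bond changes come there? Judged by how far the bond changes have come at the transition state, 54% on average (under 40% early, over 60% late), the transition state is central; the per cent of the stretch says where it lies on the way, which is another measure. And which of your two bonds has gone further at that point? At the transition state, C6-C9 is less advanced than C3-O1.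

Now go on beyond the transition state. Look again at C6-C9 and C3-O1: 97% into the stretch of the path in which the bonds change, the electronic energy at B3LYP-D3(BJ)/def2-SVP in the gas phase stands at 7.1 kcal/mol above the minimum at the reactant end of the path; C6-C9 is 2.39 Å long (bond order 0.08), C3-O1 is 2.41 Å long (0.03). At 97% of that stretch the path is not yet at its end: the energy there lies 23.8 kcal/mol above the minimum at the product end of the path. For the whole step, the calculation finds a -16.7 kcal/mol reaction energy in electronic energy between the minima at the two ends of the path at B3LYP-D3(BJ)/def2-SVP in the gas phase.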